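`[CH:2]#[N+:4][CH2-:7].COC(=O)OC[C:9]#[CH:3]`

Two bonds have to be made, C2-C3 and C7-C9, and none has to break, in `[CH:2]#[N+:4][CH2-:7].COC(=O)OC[C:9]#[CH:3]>>COC(=O)OC[C:9]1=[CH:3][CH:2]=[N:4][CH2:7]1`.

The step drawn here, read from left to right, is a 1,3-dipolar cycloaddition of a nitrile ylide to an alkyne.

What does the nitrile ylide bring? It is a chain of three heavy atoms. C2 bears one hydrogen and is joined by a triple bond to N4, which carries the formal positive charge. N4 is joined by a single bond to C7, a methylene end with the formal negative charge.

What does the alkyne bring? Its triple bond lies between C3 and C9. C3 is the terminal carbon and bears one hydrogen. C9 bears a methylene group, and through the oxygen on that methylene hangs the methyl carbonate.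

Which end meets which? The two hydrogen-bearing ends, C2 and C3, are joined by the new bond C2-C3. The methylene end C7 is joined to C9, the substituted alkyne carbon, by the new bond C7-C9.

What is new in the product? It has a ring of five atoms, which holds two double bonds: C3-C9 and the carbon-nitrogen bond at N4. The formal charges are gone. C2 and C3 each keep one hydrogen, C7 keeps two, and C9 carries the carbonate-bearing methylene on the ring.

Both barriers count from the separated molecules, at B3LYP-D3(BJ)/def2-SVP, with geometries and harmonic frequencies of that level, as ideal gases at 298.15 K and 1 atm each; in this class two molecules meet at the saddle point. A Gibbs free energy of activation adds to the electronic barrier the changes in zero-point energy, thermal enthalpy and, times minus the temperature, entropy. For this step the calculation gives 4.4 kcal/mol in electronic energy and 16.6 kcal/mol in free energy: its correction is +12.2 kcal/mol. By itself the entropy term is +11.6 kcal/mol: two molecules that moved freely are one unit at the saddle point, and that motion is now vibration. Four in five of 167 counted steps of the class show a correction from +11.6 kcal/mol to +13.7 kcal/mol, median +12.6 kcal/mol; this step's correction lies inside that range. With 12.6 kcal/mol added, the electronic barrier met the barrier in free energy within 1.1 kcal/mol in at least four of five counted steps; the same serves for a further step of the class. Checked on this step itself: 17.0 kcal/mol from the rule, 16.6 kcal/mol from the calculation, a distance of 0.4 kcal/mol, inside the margin.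

How often such an estimate holds was counted on some computed cases of the class; for further cases it may hold less often.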